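Bonds first: in `CC(=O)N(C)[C@]1(C)C[C@@H:9]2[N:7]=[N:4][C@@:2]1(C)[N:1]=[N:8]2>>CC(=O)N(C)[C@]1(C)C[CH:9]=[N:7][N:4]=[C:2]1C.[N:8]#[N:1]`, C2-N1 and N8-C9 break, and no new pair of atoms gets joined. Four other bonds change their order. N1-N8 rises to a triple bond, and that pair of nitrogens leaves as dinitrogen. C2-N4 rises to a double bond, C9-N7 rises to a double bond, and N7-N4 drops to a single bond.

Now look at the starting material as a cage. It is a bicycle with two bridgehead carbons, C2 and C9, and three bridges of two atoms each run between them. One bridge is N1 and N8, with N1 on C2 and N8 on C9. Another is N4 and N7, with N4 on C2 and N7 on C9. Each of these two bridges holds a nitrogen-nitrogen double bond. The third bridge is all carbon: a quaternary carbon attached to C2 and a methylene attached to C9. That quaternary carbon carries a methyl group and an amide nitrogen, which in turn bears a methyl and an acetyl group. C2 carries a methyl group, and C9 carries a hydrogen.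

Take out the N1 and N8 bridge and the other six ring atoms stay joined as one six-membered ring, `CC(=O)N(C)[C@]1(C)C[CH:9]=[N:7][N:4]=[C:2]1C`. Its double bonds are C2-N4 and C9-N7, linked through the single bond N7-N4. Each bridgehead carbon gives up one bond to nitrogen and takes a second bond to the nitrogen that stays. The amide group, the two methyl groups on the ring and the methylene stay as they were, and nothing in them appears among the bonds that change.

What does it cost to get over the saddle point between the cage and the ring plus dinitrogen?

Energies are electronic, at B3LYP-D3(BJ)/def2-SVP; the barrier is counted from the minimum at the reactant end of the path; each number in a solvent rests on single points at the gas-phase geometries and is set against the gas phase; 0.5 kcal/mol or less counts as about the same. For pulling out the N1 and N8 pair, the calculation finds a barrier of 8.7 kcal/mol in the gas phase. For acetonitrile, the conductor-like model raises the barrier by 0.1 kcal/mol; SMD raises it by 0.5 kcal/mol: both count as about the same as in the gas phase. For toluene, the conductor-like model raises the barrier by 0.1 kcal/mol; SMD raises it by 0.3 kcal/mol: both count as about the same as in the gas phase. Acetonitrile and toluene leave the barrier about where the other does, 0.0 kcal/mol apart, both in the conductor-like model. The charges are IAO charges. The labelled atoms are, as drawn, the bridgehead carbons C2 and C9 and the four nitrogens N1, N8, N4 and N7, and the bonds that change at them are C2-N1, N8-C9, C2-N4, N1-N8, C9-N7 and N7-N4. Signs aside, the labelled atoms bear about as much charge at the transition state as at the reactant end of the path. Take 100 steps computed alike whose labelled atoms bear about as much charge, signs aside, at the transition state: acetonitrile in the conductor-like model lowers the barrier in 47 of them, leaves it about the same in 35 and raises it in 18; this step is among the 35 with about the same barrier; in SMD acetonitrile leaves this step's barrier about the same.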